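Notes to self on this one. The forecaster could see the structures, the bonds that change, the level, the medium and what was being asked. It could not see a single number from the calculation, so everything it said came from the drawing alone. Here is the drawing: `O=[C:4]1[O:2][C@@H:7]2[CH:11]=[CH:3][C@@:5]1(C(F)(F)F)[CH:8]=[C:6]2c1ccco1>>O=[C:4]=[O:2].FC(F)(F)[c:5]1[cH:3][cH:11][cH:7][c:6](-c2ccco2)[cH:8]1`.

As drawn, from left to right, this step is a retro-Diels-Alder loss of carbon dioxide from the bicyclic adduct of a 2-pyrone and an alkyne.

Reading the reactant: C4 is the carbonyl carbon, bonded to its exocyclic oxygen, to O2 and to C5. O2 links C4 to C7, so the bridge C4-O2 spans C5 and C7. C5 is quaternary and bears the trifluoromethyl group, and C6 bears the furyl ring. C7 carries a hydrogen and is bonded to O2, C11 and C6. The double bonds drawn in the carbon ring are C3-C11 and C8-C6. Two bonds break, C5-C4 and C7-O2, and no bond forms between atoms that were apart. C4 and O2 leave as `O=[C:4]=[O:2]`, where O2-C4 gains double-bond character. C5, C3, C11, C7, C6 and C8 stay behind as the ring of `FC(F)(F)c1cccc(-c2ccco2)c1`.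

Now the forecaster's line of thought. The forecaster reasoned that the step would be strongly exergonic, since it would yield a new benzene ring and a very stable small molecule. It concluded that the transition state should be early. The breaking bonds would then be stretched but not yet far from the reactant geometry. The two bonds were not expected to break to the same extent. The forecaster judged C7-O2 to be the weaker and more polar bond. It reasoned that loosening this bond would put partial positive charge on C7, and mistakenly thought the furyl group should stabilise it through C6, though C6 is the middle carbon of an allyl unit and the charge cannot spread by resonance into a group there. The forecaster thought the trifluoromethyl group would disfavour cationic character at C5. It concluded that C7-O2 should be the longer bond at the transition state. For the barrier, the forecaster expected an easy loss of carbon dioxide, and it thought the furyl group would add stabilisation to the developing ring.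

On to the calculation, bond by bond. The path has a single stage.

Take the carbon-carbon bond: the optimised structures have C5-C4 at 1.56 Å at the reactant end of the path and C5-C4 at 1.81 Å at the transition state. The forecast of 2.02 Å for C5-C4 is 0.21 Å longer than the calculated value.

The carbon-oxygen bond has C7-O2 at 1.46 Å at the reactant end of the path and C7-O2 at 1.90 Å at the transition state. The forecast of 2.18 Å for C7-O2 is 0.28 Å longer than the calculated value.

Lengths are one view of the saddle point, and bonding is another. The charges are IAO charges and the bond orders are of Wiberg's kind, in the IAO basis, at B3LYP-D3(BJ)/def2-SVP. The bond order of C5-C4 at the transition state, 0.59, is larger than that of C7-O2, 0.46. In the carbon ring, the drawn double bonds stand at a C3-C11 bond order of 1.71 at the transition state and a C8-C6 bond order of 1.61. Around C5, the ring has a C5-C3 bond order of 1.09 and a C5-C8 bond order of 1.10. Around C7, it has a C11-C7 bond order of 1.17 and a C7-C6 bond order of 1.12. In the departing fragment, the calculation has an O2-C4 bond order of 1.42.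

How far along is each breaking bond? C5-C4 has made 33% of its change in bond order, and C7-O2 has made 48% of its change in bond order. For the pair, the two breaking bonds have made 41% of their change in bond order on average. The same structure has a synchronicity of 0.81 at the transition state. The blind forecast that the transition state would be early does not hold: this is a central transition state.

That leaves the energies. Energies are given in free energy (low modes after Grimme, 1 atm) at ωB97M-V/def2-TZVP//B3LYP-D3(BJ)/def2-SVP in the gas phase, unless something else is named, and a barrier is counted from the reactant at its lowest located minimum. Across the whole step, the calculation gives a reaction energy in free energy (low modes after Grimme, 1 atm) between the separate, relaxed molecules of the two sides at ωB97M-V/def2-TZVP//B3LYP-D3(BJ)/def2-SVP in the gas phase that comes to -59.7 kcal/mol. To get there the molecule has to pass a barrier of 18.4 kcal/mol in free energy (low modes after Grimme, 1 atm) above the reactant at its lowest located minimum at ωB97M-V/def2-TZVP//B3LYP-D3(BJ)/def2-SVP in the gas phase. The blind forecast of 23.0 kcal/mol for the barrier in free energy (low modes after Grimme, 1 atm) above the reactant at its lowest located minimum at ωB97M-V/def2-TZVP//B3LYP-D3(BJ)/def2-SVP in the gas phase lies 4.6 kcal/mol over the calculated value.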